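`CCCC(C)(C)[C:1]#[CH:6].Cl[B:7](Cl)[Cl:3]`

The alkyne carbon C1 bears a carbon that carries two methyl groups and a propyl chain, and the alkyne carbon C6, at the end of the chain, bears one hydrogen; the boron atom B7 bears three chlorine atoms, one of them labelled Cl3. The reaction as drawn is `CCCC(C)(C)[C:1]#[CH:6].Cl[B:7](Cl)[Cl:3]>>CCCC(C)(C)/[C:1](=[CH:6]/[Cl:3])[B:7](Cl)Cl`. As drawn, from left to right, this step is a haloboration of an alkyne, boron and the halogen adding to one side over four centres. On the left stand a terminal alkyne, `[CH:6]#[C:1]C(C)(C)CCC`, and boron trichloride, `Cl[B:7](Cl)[Cl:3]`. On the right stands one molecule, `CCCC(C)(C)/[C:1](=[CH:6]/[Cl:3])[B:7](Cl)Cl`, an alkene with a dichloroboryl group on C1 and a chlorine atom on C6. Two bonds are new on the product side: C1-B7 and C6-Cl3. One bond is gone: B7-Cl3 breaks, and Cl3 passes from B7 to C6. C1-C6, a triple bond in the alkyne, is a double bond in the product. In the product, C1 carries boron and the alkyl group, C6 carries Cl3 and the hydrogen, and B7 is bound to C1 and two chlorine atoms. As drawn, B7 and Cl3 stand cis across the double bond, and the alkyl group stands cis to the hydrogen on C6. A reaction energy is the difference between the separate, relaxed molecules of the two sides; the energies are electronic, in the gas phase; the geometries come from B3LYP-D3(BJ)/def2-SVP and stay the same at both levels. This step's reaction energy is -19.2 kcal/mol at B3LYP-D3(BJ)/def2-SVP and -15.3 kcal/mol at ωB97M-V/def2-TZVP, a shift of +3.9 kcal/mol. Among the 62 steps counted for this class, shifts run from +2.6 kcal/mol to +4.3 kcal/mol in eight cases of ten, with a median of +3.8 kcal/mol; among those counted, this step lies inside that span. On a further step of the class, the reaction energy at ωB97M-V/def2-TZVP is estimated as the one at B3LYP-D3(BJ)/def2-SVP plus 3.8 kcal/mol; 1.2 kcal/mol is the margin, as far as that span reaches from the median; the margin tells how well the one level can stand in for the other in this class, not how accurate either is. For this step the rule yields -19.2 kcal/mol plus 3.8 kcal/mol, that is -15.4 kcal/mol, against -15.3 kcal/mol at ωB97M-V/def2-TZVP, 0.1 kcal/mol away, inside the margin.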